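The three-atom partner `[CH:6]#[N+:5][NH-:2]` is a chain in which C6 carries one hydrogen, N5 carries the formal positive charge and N2 carries one hydrogen and the formal negative charge. The other partner, `COC(=O)O[CH:4]=[CH2:9]`, is an alkene whose C4 bears the oxygen of a methyl carbonate group, while C9 is an unsubstituted methylene end. In the product `COC(=O)O[C@@H:4]1[NH:2][N:5]=[CH:6][CH2:9]1` the chain and the alkene are joined into a ring. C6-C9 forms and N2-C4 forms in the same step, C6-N5 drops to a double bond, and C9-C4 drops to a single bond. At the transition state the reacting atoms form a ring of five atoms.

The forecaster reasoned that an unsubstituted dipole of this kind should be very reactive. It reasoned that the carbonate oxygen should push some electron density into the alkene and so ease the approach, though the acyl group on that oxygen was expected to blunt the effect. For the energy balance the forecaster argued that a high-energy linear dipole and a pi bond would be traded for two sigma bonds, and that the step should therefore release much energy.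

A convention comes before any energy: the level is ωB97M-V/def2-TZVP//B3LYP-D3(BJ)/def2-SVP in the gas phase and the energies are given in electronic energy, unless something else is named; a barrier is counted from the separated molecules. For the height of the saddle point the calculation gives a 7.7 kcal/mol barrier in electronic energy above the separated molecules at ωB97M-V/def2-TZVP//B3LYP-D3(BJ)/def2-SVP in the gas phase. Against this value, the blind forecast of 9.0 kcal/mol for the barrier in electronic energy above the separated molecules at ωB97M-V/def2-TZVP//B3LYP-D3(BJ)/def2-SVP in the gas phase came out 1.3 kcal/mol too high, which counts as a hit. The balance between the two sides is a reaction energy in electronic energy between the separate, relaxed molecules of the two sides at ωB97M-V/def2-TZVP//B3LYP-D3(BJ)/def2-SVP in the gas phase that comes to -74.4 kcal/mol. The blind forecast of -58.0 kcal/mol for the reaction energy in electronic energy between the separate, relaxed molecules of the two sides at ωB97M-V/def2-TZVP//B3LYP-D3(BJ)/def2-SVP in the gas phase came out 16.4 kcal/mol too high.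

The same saddle point yields other numbers when the kind of energy is changed. With vibrational zero-point terms, going from electronic energy to electronic energy with zero-point energy at B3LYP-D3(BJ)/def2-SVP in the gas phase raises the barrier, counted from the separated molecules, by 1.3 kcal/mol. For the thermal step, going from electronic energy to enthalpy at B3LYP-D3(BJ)/def2-SVP in the gas phase moves the barrier, counted from the separated molecules, by 0.6 kcal/mol, which counts as about the same. The next kind is the free energy, where going from electronic energy to free energy (harmonic, 1 atm) at B3LYP-D3(BJ)/def2-SVP in the gas phase raises the barrier, counted from the separated molecules, by 12.5 kcal/mol. With the other treatment of the low modes the result is a 20.9 kcal/mol barrier in free energy (low modes after Grimme, 1 atm) above the separated molecules at ωB97M-V/def2-TZVP//B3LYP-D3(BJ)/def2-SVP in the gas phase. The standard state of a free energy for dissolved species refers every species to a concentration of one mole per litre, whereas the gas convention refers it to a pressure of one atmosphere. In that convention the saddle point stands as a 19.0 kcal/mol barrier in free energy (low modes after Grimme, 1 M) above the separated molecules at ωB97M-V/def2-TZVP//B3LYP-D3(BJ)/def2-SVP in the gas phase.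

The level of theory is the next variable: keeping the structures of the saddle point and of the minima on both sides as B3LYP-D3(BJ)/def2-SVP gave them, the barrier in electronic energy above the separated molecules in the gas phase is 4.2 kcal/mol at B3LYP-D3(BJ)/def2-SVP, 8.2 kcal/mol at B3LYP/6-31G(d), 2.9 kcal/mol at B3LYP-D3(BJ)/6-31G(d), 9.3 kcal/mol at ωB97X-D/def2-TZVP and 7.7 kcal/mol at ωB97M-V/def2-TZVP. Set against the level of the geometry, in electronic energy in the gas phase, the change from B3LYP-D3(BJ)/def2-SVP to ωB97X-D/def2-TZVP//B3LYP-D3(BJ)/def2-SVP raises the barrier, counted from the separated molecules, by 5.1 kcal/mol. Among the smaller basis sets, in electronic energy in the gas phase, the change from B3LYP-D3(BJ)/def2-SVP to B3LYP/6-31G(d)//B3LYP-D3(BJ)/def2-SVP raises the barrier, counted from the separated molecules, by 4.0 kcal/mol (this shift includes the effect of dropping the dispersion correction), and in electronic energy in the gas phase, the change from B3LYP-D3(BJ)/def2-SVP to B3LYP-D3(BJ)/6-31G(d)//B3LYP-D3(BJ)/def2-SVP lowers the barrier, counted from the separated molecules, by 1.3 kcal/mol.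

The continuum media come at the end. For acetonitrile, going from the gas phase to a conductor-like polarizable continuum model of acetonitrile at B3LYP-D3(BJ)/def2-SVP, in electronic energy, raises the barrier, counted from the separated molecules, by 1.9 kcal/mol, and going from the gas phase to the SMD (solvation model based on density) continuum model of acetonitrile at B3LYP-D3(BJ)/def2-SVP, in electronic energy, moves the barrier, counted from the separated molecules, by 0.5 kcal/mol, which counts as about the same. For toluene, going from the gas phase to a conductor-like polarizable continuum model of toluene at B3LYP-D3(BJ)/def2-SVP, in electronic energy, raises the barrier, counted from the separated molecules, by 1.1 kcal/mol, and going from the gas phase to the SMD (solvation model based on density) continuum model of toluene at B3LYP-D3(BJ)/def2-SVP, in electronic energy, moves the barrier, counted from the separated molecules, by 0.2 kcal/mol, which counts as about the same.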